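`Cl[C:3]1=[CH:1][CH:8]=[CH:7]C1.N#C[C:4]#[CH:9]>>N#C[C:4]1=[CH:9][C@@H:7]2C[C@@:3]1(Cl)[CH:1]=[CH:8]2`

`C[C:3]1=[CH:1][CH:8]=[CH:7]C1.N#C[C:4]#[CH:9]>>C[C@:3]12C[C@H:7]([CH:8]=[CH:1]1)[CH:9]=[C:4]2C#N`

As drawn, from left to right, either reaction is a Diels-Alder reaction with an alkyne as the dienophile.

Both reactions share one dienophile, cyanoacetylene, with its cyano group on C4 and a hydrogen on the terminal alkyne carbon C9. Both dienes also share one skeleton, a cyclopentadiene: the double bonds C3-C1 and C8-C7 are linked by the single bond C1-C8, and a methylene carbon joins C3 and C7 to close the five-membered ring. No bond of either reactant breaks. Two bonds form in each reaction, C3-C4 and C7-C9. Within the diene, C1-C8 rises to a double bond, and C3-C1 and C8-C7 each drop to a single bond. In the dienophile, C4-C9 drops from a triple to a double bond. The one group that is changed stands on C3: the chloro member carries a chlorine atom there, the methyl member a methyl group. C3 is a terminus of the diene and gains a bond in the reaction. Each product is a norbornadiene: C3 and C7 are the bridgeheads, linked by the methylene carbon as a one-atom bridge, by C1 and C8 as one two-atom bridge, and by C4 and C9 as the other. The chlorine atom or methyl group remains on C3, next to C4 with its cyano group.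

Every barrier below is an electronic energy in the gas phase; no structure is optimised anew for either level: the geometries are those of B3LYP-D3(BJ)/def2-SVP; for either member a barrier is the height above the separated molecules; no lower barrier is named where the two lie within 1.0 kcal/mol.

For the chloro member the barrier at B3LYP-D3(BJ)/def2-SVP is 10.0 kcal/mol, for the methyl member it is 7.1 kcal/mol: the two lie 2.9 kcal/mol apart, and the methyl member has the lower barrier.

At ωB97M-V/def2-TZVP, the chloro member has a barrier of 17.2 kcal/mol and the methyl member one of 15.7 kcal/mol; the methyl member's is the lower by 1.5 kcal/mol.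

The chloro member's barrier moves by +7.2 kcal/mol from B3LYP-D3(BJ)/def2-SVP to ωB97M-V/def2-TZVP, the methyl member's by +8.6 kcal/mol; with its sign, as the methyl member's barrier less the chloro member's, the gap reads -2.9 kcal/mol and then -1.5 kcal/mol: a move of 1.4 kcal/mol.

Among 67 counted pairs that 89 reactions of the class form, by size, the median move is 5.5 kcal/mol for a barrier and 0.5 kcal/mol for a gap, and eight gaps of ten move by 0.9 kcal/mol or less; the order that is called at B3LYP-D3(BJ)/def2-SVP, in 44 pairs, stands at ωB97M-V/def2-TZVP in 39, is turned round in 1 and is too close to call in 4; the count holds this pair too.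

Where a further pair of the class comes in, the estimate of the gap at ωB97M-V/def2-TZVP is the gap at B3LYP-D3(BJ)/def2-SVP, to within 0.9 kcal/mol in eight cases of ten; a single barrier is another matter: its median move, 5.5 kcal/mol, is at least twice the gap's, 0.5 kcal/mol; how true either level is lies outside these numbers.

With 1.4 kcal/mol, the move of this pair's gap lies beyond the 0.9 kcal/mol that eight of ten keep; the pair's order holds: the methyl member has the lower barrier at B3LYP-D3(BJ)/def2-SVP and at ωB97M-V/def2-TZVP.

How often such an estimate holds was counted on some computed cases of the class; for further cases it may hold less often.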